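Here is the reaction as drawn, and today you start with the groups around the ring: `Cc1ccc([C:6]2=[CH:4][CH:1]=[CH:7][C@H:3]2[SiH3:2])cc1>>Cc1ccc([C@:6]2([SiH3:2])[CH:4]=[CH:1][CH:7]=[CH:3]2)cc1`. What sits on the left-hand ring? C3 is its one saturated carbon, and it bears a hydrogen and a silyl group, whose silicon is Si2. Right beside C3 stands C6, which bears a para-methylphenyl group and has a double bond to C4. The remaining ring carbons, C4, C1 and C7, each carry one hydrogen. Walk round the ring and you count five carbons and two double bonds, one joining C6 to C4 and one joining C1 to C7, so this is a cyclopentadiene with its silyl group on the saturated carbon and its aryl group on the neighbouring one.

Now the right-hand side. Where has the silyl group gone? It stands on C6, which bears both the silyl group and the aryl group and is now the saturated ring carbon. C3 keeps its hydrogen. So Si2-C6 forms and Si2-C3 breaks, and silicon has passed between two ring neighbours. What happens to the double bonds? The ring still has five carbons and two double bonds, but C3-C7 rises to a double bond and C4-C1 rises to a double bond, while C6-C4 drops to a single bond and C1-C7 drops to a single bond. The aryl group stays on C6 on both sides of the arrow.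

What does it cost to carry silicon across from C3 to C6? No structure was relaxed in a solvent: each number there rests on single points at the gas-phase geometries and is set against the gas phase; energies are electronic, at B3LYP-D3(BJ)/def2-SVP, the barrier counted from the minimum at the reactant end of the path; 0.5 kcal/mol or less counts as about the same. In the calculation, the passage of Si2 between these two ring carbons has a barrier of 17.0 kcal/mol in the gas phase. The conductor-like model raises the barrier by 0.1 kcal/mol in acetonitrile and leaves it unchanged to the tenth of a kcal/mol in toluene: both count as about the same as in the gas phase. SMD raises the barrier by 0.2 kcal/mol in acetonitrile and raises it by 0.2 kcal/mol in toluene: both count as about the same as in the gas phase. The conductor-like model and SMD lie within 0.5 kcal/mol of each other in the barrier, for each solvent. Charges are IAO charges. The labelled atoms are Si2, the silicon of the silyl group, and the five ring carbons C1, C3, C4, C6 and C7, and at them Si2-C6 forms, Si2-C3 breaks, C3-C7 and C4-C1 rise to double bonds, and C6-C4 and C1-C7 drop to single bonds. Signs aside, the labelled atoms bear about as much charge at the transition state as at the reactant end of the path. Take 100 steps computed alike whose labelled atoms bear about as much charge, signs aside, at the transition state: acetonitrile in the conductor-like model lowers the barrier in 48 of them, leaves it about the same in 35 and raises it in 17; this step is among the 35 with about the same barrier; in SMD acetonitrile leaves this step's barrier about the same.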